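`C[C:4](=O)[O:5]/[C:2](C)=[N:7]/C1CC1>>C[C:4](=O)[N:7](C1CC1)[C:2](C)=[O:5]`

`COC/[N:7]=[C:2](\C)[O:5][C:4](C)=O>>COC[N:7]([C:2](C)=[O:5])[C:4](C)=O`

One class holds both reactions shown: taken from left to right as drawn, either one is a Mumm rearrangement.

Same in the cyclopropyl member and the methoxymethyl member: the four atoms whose bonds change, C2, O5, C4 and N7, and what changes at each of them. On the left-hand side of either reaction stands one molecule. Its acetyl group, with C4 as the carbonyl carbon, is attached through O5 to C2, and C2 carries a methyl group and a double bond to N7. On the right-hand side stands one molecule as well, with N7 carrying three single bonds: one to the acetyl carbon C4, one to the acetyl carbon C2, and one to the group that varies. The right-hand side has the new N7-C4 bond. The O5-C4 bond is lost. C2-O5 rises to a double bond, and C2-N7 drops to a single bond. The one group that is changed sits on N7. In the cyclopropyl member it is a three-membered carbon ring, joined to N7 through one ring carbon. In the methoxymethyl member it is a methylene carbon on N7, bearing an oxygen that bears a methyl group. On both sides of each reaction, that group stands directly on N7, a reacting atom, and next to C2; on the right-hand side it is next to C4 too.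

Reactants and products keep the structures optimised at B3LYP-D3(BJ)/def2-SVP, where their harmonic frequencies are computed as well; what is compared throughout is the reaction energy at B3LYP-D3(BJ)/def2-SVP in the gas phase; either member's reaction energy is a difference between the reactant and the product, each at its lowest located minimum: right-hand side less left-hand side; reaction energies are ranked with their signs, the more negative being the lower, and not ranked at 1.0 kcal/mol or less apart; free energy is meant at 298.15 K, with each molecule as an ideal gas at 1 atm.

The cyclopropyl member's reaction energy in electronic energy amounts to -14.8 kcal/mol, the methoxymethyl member's to -20.4 kcal/mol; the methoxymethyl member's reaction energy is the lower of the two, by 5.6 kcal/mol.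

The reaction energies in free energy are -12.6 kcal/mol (the cyclopropyl member) and -18.0 kcal/mol (the methoxymethyl member); the methoxymethyl member's reaction energy is the lower of the two, by 5.4 kcal/mol.

The difference, the methoxymethyl member's reaction energy less the cyclopropyl member's, is itself a reaction energy: that of a formal exchange, the methoxymethyl member's reaction run forwards and the cyclopropyl member's run backwards.

As the kind of energy changes, the cyclopropyl member's reaction energy shifts by +2.2 kcal/mol, the methoxymethyl member's by +2.4 kcal/mol; that takes the difference from -5.6 kcal/mol to -5.4 kcal/mol: a change of 0.2 kcal/mol.

The count for this class covers 141 pairs built from 117 reactions: a pair's difference changes by a median of 0.6 kcal/mol, against 1.6 kcal/mol for a reaction energy alone, both as sizes; in eight pairs out of ten the change is 1.0 kcal/mol or less; ranking is possible in electronic energy for 100 pairs: in free energy the ranking comes out the same in 95, opposite in none, too close to call in 5; the pairs counted for the class include this pair.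

In the case of one more pair from this class, the difference in electronic energy is kept as the estimate in free energy, with 1.0 kcal/mol either way covering eight cases out of ten; in 95 of the 100 ranked pairs the lower member stays the same; single reaction energies are shifted at least twice as much, 1.6 kcal/mol against 0.6 kcal/mol in the median; the accuracy of the harmonic treatment is not what these counts test.

The rule, applied to this pair, misses by 0.2 kcal/mol, within the 1.0 kcal/mol allowed; the ranking is the same both times: the methoxymethyl member lies lower in electronic energy and in free energy.

How often such an estimate holds was counted on some computed cases of the class; for further cases it may hold less often.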